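`C#[C:3][CH:7](C)[OH:1].O=[C:8]=[O:2]`

How far apart do the two calculations put the barrier of this step, and what do I allow for on a next step of its kind?

C8-C3 and O2-H1 have to form. C7-C3 and O1-H1 have to break. This is the reaction as drawn: `C#[C:3][CH:7](C)[OH:1].O=[C:8]=[O:2]>>C[CH:7]=[O:1].C#[C:3][C:8](=O)[OH:2]`. What changes in this step is this: a carbon-carbon bond forms, a hydrogen-oxygen bond forms, a carbon-carbon bond breaks, a hydrogen-oxygen bond breaks, a carbon-oxygen single bond becomes a double bond and a carbon-oxygen double bond becomes a single bond; the class of this step holds steps that start from two molecules, taken from a public data set and computed anew, that share one pattern of such changes with it. Of a structure only the changing bonds, and which of them have an atom in common, decide on membership; 10 non-hydrogen atoms is the largest member's size.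

Take the two molecules in turn. `C#[C:3][CH:7](C)[OH:1]` is an alcohol: C7 bears O1 with its hydrogen H1, a methyl group, one hydrogen of its own and C3, the inner carbon of an ethynyl group. The partner `O=[C:8]=[O:2]` is carbon dioxide, with C8 doubly bonded to O2 and to a second oxygen. C8-C3 forms and C7-C3 breaks, which hands C3 from C7 to C8. O2-H1 forms and O1-H1 breaks, which hands H1 from O1 to O2. C7-O1 rises to a double bond and C8-O2 drops to a single bond. At the saddle point the reacting atoms C3, C7, O1, H1, O2 and C8 form a ring of six atoms. What comes out is acetaldehyde, `C[CH:7]=[O:1]`, with C7 now bearing a double bond to O1, and propiolic acid, `C#[C:3][C:8](=O)[OH:2]`, with C8 now bearing C3, the hydroxyl oxygen O2 and the remaining doubly bonded oxygen.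

On geometries from B3LYP-D3(BJ)/def2-SVP throughout: electronic energies in the gas phase, with barriers from the separated molecules. This step's barrier is 46.4 kcal/mol at B3LYP-D3(BJ)/def2-SVP and 56.5 kcal/mol at ωB97M-V/def2-TZVP: it moves by +10.1 kcal/mol. Its class, 119 steps computed alike, has a median of +9.9 kcal/mol for that change, with eight of ten from +7.4 kcal/mol to +12.7 kcal/mol: this step lies inside that span. What carries over to a next step computed alike is the barrier at B3LYP-D3(BJ)/def2-SVP plus the class's median, with an allowance of 2.8 kcal/mol, as an estimate of the barrier at ωB97M-V/def2-TZVP: of the steps counted, eight of ten or more bear that out. This step's own barriers, 46.4 kcal/mol at B3LYP-D3(BJ)/def2-SVP and 56.5 kcal/mol at ωB97M-V/def2-TZVP, differ by 10.1 kcal/mol; adding the median gives 56.3 kcal/mol and leaves 0.2 kcal/mol: within the allowance. The 119 steps counted include this step.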